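`c1(-c2c(cc(cc2)/C=C/C(=O)O)Cl)ccc([c:6]([C:1]2([CH3:4])[CH2:7][CH2:2][CH2:8][CH2:5][CH2:3]2)c1)O`

A pair of benzene rings, joined by a single bond, forms the core of this molecule, and a cyclohexane ring hangs from one of them through its C1: `c1(-c2c(cc(cc2)/C=C/C(=O)O)Cl)ccc([c:6]([C:1]2([CH3:4])[CH2:7][CH2:2][CH2:8][CH2:5][CH2:3]2)c1)O`. The neural network potential OrbMol v2 gave the energies and structures. One benzene ring carries a chlorine atom beside the bond between the rings, and opposite that bond it carries a propenoic acid chain. The other benzene ring carries a hydroxyl group, and on the neighbouring ring carbon, C6, sits C1 of the cyclohexane. C1 has no hydrogen: it holds C6, the methyl group C4 and both ring neighbours, C7 and C3. The ring itself runs C1-C7-C2-C8-C5-C3. What happens here is a cyclohexane ring passing out of its chair. The drawing leaves several questions open. How do the methyl group and the benzene ring stand on C1? What shape does the ring reach, how far does it pucker, and what does the step cost? The chair is the one in which C4 on C1 is equatorial and C6 on C1 is axial. Whether this chair is the lower of the two was not computed. The potential aims to copy ωB97M-V in def2-TZVPD. The two minima are a chair and a twist-boat. The total pucker of the ring goes from 0.57 Å in the chair to 0.59 Å at the transition state and to 0.76 Å in the twist-boat. The zero is the first minimum, in gas-phase electronic energy. The way out of the chair passes over an 8.8 kcal/mol barrier. The barrier belongs to one initial conformer. The step ends 6.0 kcal/mol above its start, and the twist-boat sits behind a return barrier of 2.8 kcal/mol. The inverted chair lies beyond this step and was not calculated.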